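Exam question: for the step `C=C(c1c(F)c(F)c(F)c(F)c1F)/[CH:7]=[CH:3]\[CH:8]=[CH:1]/[CH3:2]>>C=C(c1c(F)c(F)c(F)c(F)c1F)[CH2:7]/[CH:3]=[CH:8]\[CH:1]=[CH2:2]`, how high is the barrier, and how far does its value differ from one level of theory to another?

H2-C7 has to form and H2-C2 has to break. In the reactant, H2 is one of the hydrogens on the methyl carbon C2 at one end of the chain, and C7 is the chain carbon joined to the carbon that bears the pentafluorophenyl ring and the methylene end. Between C2 and C7 stand C1, C8 and C3. The double bonds of that stretch have to shift: C2-C1 rises to a double bond, C8-C3 rises to a double bond, C1-C8 drops to a single bond and C3-C7 drops to a single bond. As drawn, from left to right, this step is a [1,5]-sigmatropic hydrogen shift.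

The saddle point was located at B3LYP-D3(BJ)/def2-SVP, and the minima on both sides were optimised at that level too. Every other level named below is a single point on those geometries.

Several questions are open. How high is the barrier at the geometry's own level? What does going to B3LYP/def2-SVP do to that number? What does going to B3LYP-D3(BJ)/def2-TZVP do to it? And what is the reaction energy at each of the three levels?

For the numbers, energies are given in electronic energy at B3LYP-D3(BJ)/def2-SVP in the gas phase, unless something else is named, and a barrier is counted from the reactant at its lowest located minimum.

Start with the level that keeps the basis set of the geometry's own level: in electronic energy in the gas phase, the change from B3LYP-D3(BJ)/def2-SVP to B3LYP/def2-SVP//B3LYP-D3(BJ)/def2-SVP raises the barrier, counted from the reactant at its lowest located minimum, by 1.6 kcal/mol. Next comes the level with the other basis set: in electronic energy in the gas phase, the change from B3LYP-D3(BJ)/def2-SVP to B3LYP-D3(BJ)/def2-TZVP//B3LYP-D3(BJ)/def2-SVP raises the barrier, counted from the reactant at its lowest located minimum, by 1.7 kcal/mol.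

Now the barriers themselves. In the calculation, with the saddle point and the minima on both sides kept as optimised at B3LYP-D3(BJ)/def2-SVP, the barrier in electronic energy above the reactant at its lowest located minimum in the gas phase comes to 38.9 kcal/mol at B3LYP-D3(BJ)/def2-SVP, 40.5 kcal/mol at B3LYP/def2-SVP and 40.6 kcal/mol at B3LYP-D3(BJ)/def2-TZVP.

Now the two sides of the step, the reactant `C=C(/C=C\C=C/C)c1c(F)c(F)c(F)c(F)c1F` and the product `C=C/C=C\CC(=C)c1c(F)c(F)c(F)c(F)c1F`. The calculation has a reaction energy in electronic energy between the separate, relaxed molecules of the two sides at B3LYP-D3(BJ)/def2-SVP in the gas phase that comes to 4.4 kcal/mol. Next stands a reaction energy in electronic energy between the separate, relaxed molecules of the two sides at B3LYP/def2-SVP//B3LYP-D3(BJ)/def2-SVP in the gas phase that comes to 6.1 kcal/mol. The third entry is a reaction energy in electronic energy between the separate, relaxed molecules of the two sides at B3LYP-D3(BJ)/def2-TZVP//B3LYP-D3(BJ)/def2-SVP in the gas phase that comes to 4.8 kcal/mol.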